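I start with what is drawn. The reactant is `C=C(C)N=C=O`, with labels `C[C:9]([N:8]=[C:2]=O)=[CH2:7]`. C9 carries a methyl group, the methylene end C7 and the nitrogen N8. N8 is the inner end of an isocyanate group, whose middle carbon is C2, and C2 bears the oxygen. The product is `C[C:9]1=[N:8][C:2](=O)[CH2:7]1`. Its ring has four atoms: C9, N8, C2 and C7.

Now the bonds. C7-C2 forms, and that closes the ring. C9-C7 drops to a single bond. C9-N8 rises to a double bond. N8-C2 drops to a single bond. Nothing breaks outright. The oxygen stays on C2 and ends as a carbonyl oxygen outside the ring.

What would one expect from that alone? The forecaster reasoned that a step with one new bond and no bond broken should need no intermediate. It expected a single passage over one transition state. The forecaster thought the climb should be costly, since an open conjugated chain would have to become a small ring with two trigonal centres and a carbonyl group on it. It reasoned that the methylene end should be a poor partner for the isocyanate carbon. The forecaster judged that the methyl group on C9 could offset only part of that cost. The forecaster assumed a product lying above the reactant in energy, so it expected a transition state looking like the ring.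

Now I walk the path. I fix my conventions before I quote anything: unless something else is named, an energy here is an electronic energy at B3LYP-D3(BJ)/def2-SVP in the gas phase, and a barrier is counted from the minimum at the reactant end of the path. Also, by bond order is meant the Wiberg bond order in the IAO basis, by charge the IAO charge.

I watch one distance, the gap between the methylene carbon and the isocyanate carbon. Near the start of the walk, 5% into the stretch of the path in which the bonds change, the electronic energy at B3LYP-D3(BJ)/def2-SVP in the gas phase stands at 29.2 kcal/mol above the minimum at the reactant end of the path; C7-C2 is 2.27 Å long (bond order 0.11).

Where is the top? In the calculation, the transition state lies at 44% of the stretch of the path in which the bonds change. The height there comes out as a barrier of 43.5 kcal/mol in electronic energy above the minimum at the reactant end of the path at B3LYP-D3(BJ)/def2-SVP in the gas phase. The same geometries, re-evaluated, show a barrier of 38.9 kcal/mol in electronic energy above the minimum at the reactant end of the path at ωB97M-V/def2-TZVP//B3LYP-D3(BJ)/def2-SVP in the gas phase.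

How far along is the new bond when the top is passed? I ask for its midpoint: C7-C2 reaches half of its change at 47% of the stretch of the path in which the bonds change.

Next I look beyond the top, toward the ring. The same carbon-carbon contact is the thing to follow. On the product side, 77% into the stretch of the path in which the bonds change, the electronic energy at B3LYP-D3(BJ)/def2-SVP in the gas phase stands at 34.3 kcal/mol above the minimum at the reactant end of the path; C7-C2 is 1.79 Å long (bond order 0.77).

That is the walk. Now I settle the three commitments, one at a time.

On the height: the blind forecast of 42.0 kcal/mol for the barrier in electronic energy above the minimum at the reactant end of the path at B3LYP-D3(BJ)/def2-SVP in the gas phase lies 1.5 kcal/mol under the calculated value and counts as a hit.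

As for where the top sits along the bond changes, the blind forecast that the transition state would be late does not hold: judged by how far the bond changes have come, the transition state is central.

The forecast that the path would run in one stage holds: the path runs in one stage.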